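`FC(F)[CH2:6][OH:3].C/[CH:2]=[N:4]/c1ccc(F)cc1`

Trust nothing at the start but the drawing. C6 bears the oxygen O3, the hydrogen H6, a second hydrogen and a difluoromethyl group, and O3 bears H3. C2 bears a methyl group and is doubly bonded to N4, and N4 bears a fluorophenyl ring. The reaction as drawn is `FC(F)[CH2:6][OH:3].C/[CH:2]=[N:4]/c1ccc(F)cc1>>FC(F)[CH:6]=[O:3].C[CH2:2][NH:4]c1ccc(F)cc1`. The step drawn here, read from left to right, is an uncatalysed transfer of two hydrogens from an alcohol to an imine.

H6-C2 forms and H3-N4 forms, while H6-C6 breaks and O3-H3 breaks. C6-O3 rises to a double bond and C2-N4 drops to a single bond.

The forecaster reasoned that the difluoromethyl group would make H3 more acidic and H6 a poorer hydride. It reasoned that N4 would still be the site first engaged by H3. The forecaster expected the proton transfer from O3 to N4 to lead, and it argued that this transfer would polarize the imine so that C2 could accept H6. The forecaster judged the move of H6 to be the costly event, and it reasoned that this cost would fix the barrier. The saddle should come with H6 partway across and H3 already well along, which would make the transition state central. Both transfers should cross one saddle with no resting intermediate, so the path would run in one stage.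

Unless the sentence names something else, read every energy as electronic energy at B3LYP-D3(BJ)/def2-SVP in the gas phase and every barrier as measured from the complex of the two partners. Bond orders are Wiberg bond orders in the IAO basis.

How far does H3 stand from N4, and H6 from C2? Once 3% of the stretch of the path in which the bonds change lies behind, the electronic energy at B3LYP-D3(BJ)/def2-SVP in the gas phase has come to 12.2 kcal/mol above the complex of the two partners; H6-C2 measures 1.91 Å (bond order 0.05), H3-N4 measures 1.60 Å (0.17), H6-C6 measures 1.10 Å (0.89), O3-H3 measures 1.00 Å (0.71).

How many stages does the path have? The blind forecast that the path would run in one stage holds: the path runs in one stage.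

Where does the transition state lie? The transition state lies at 43% of the stretch of the path in which the bonds change. The blind forecast that the transition state would be central holds: early or late is judged here by the bond orders: on average the four forming and breaking bonds have come 53% of their way at the transition state (early under 40%, late over 60%), which makes it central; the place on the way, in per cent of the stretch, is a second measure. And at that saddle, what of H3-N4 against H6-C6? H3-N4 is further along than H6-C6 at the transition state.

How high is that saddle? Computed are a barrier of 37.2 kcal/mol in electronic energy above the complex of the two partners at ωB97M-V/def2-TZVP//B3LYP-D3(BJ)/def2-SVP in the gas phase, and beside it a barrier of 30.5 kcal/mol in electronic energy above the complex of the two partners at B3LYP-D3(BJ)/def2-SVP in the gas phase. The blind forecast of 36.0 kcal/mol for the barrier in electronic energy above the complex of the two partners at B3LYP-D3(BJ)/def2-SVP in the gas phase lies 5.5 kcal/mol over the calculated value.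

Which moves sooner, H3-N4 or H6-C6? The blind forecast that H3-N4 would change before H6-C6 along the path holds: along the path H3-N4 changes before H6-C6. What of the two bonds that break? Along the path O3-H3 changes before H6-C6. And the two that form? Along the path H3-N4 changes before H6-C2. At what point is H3-N4 half changed? H3-N4 is half changed at 33% of the stretch of the path in which the bonds change. And H6-C6, the bond that H6 must leave? H6-C6 is half changed at 49% of that stretch.

What does H6-C2 measure further along, and is anything left of H6-C6? Once 76% of the stretch of the path in which the bonds change lies behind, the electronic energy at B3LYP-D3(BJ)/def2-SVP in the gas phase has come to 17.0 kcal/mol above the complex of the two partners; H6-C2 measures 1.13 Å (bond order 0.81), H3-N4 measures 1.02 Å (0.84), H6-C6 measures 1.76 Å (0.10), O3-H3 measures 1.77 Å (0.06).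

At 76% of that stretch the path is not yet at its end: the energy there lies 13.7 kcal/mol above the minimum at the product end of the path. The step comes with a reaction energy that comes to 3.3 kcal/mol in electronic energy between the minima at the two ends of the path at B3LYP-D3(BJ)/def2-SVP in the gas phase.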